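Start with the drawing, the one thing here that needs no trust: `COC(=O)[N-:9][N+:3](C)=[CH2:6].COC[CH:1]=[CH2:2]>>COC[C@@H:1]1[N:9](C(=O)OC)[N:3](C)[CH2:6][CH2:2]1`. In `COC(=O)[N-:9][N+:3](C)=[CH2:6]`, N9 carries the formal negative charge and the methoxycarbonyl group, with the carbonyl carbon sitting directly on N9. Next to it stands N3, which has the formal positive charge and a methyl group and is double-bonded to the unsubstituted methylene carbon C6. In `COC[CH:1]=[CH2:2]`, C2 is a terminal methylene carbon, and C1, double-bonded to it, bears the methoxymethyl group. The oxygen of that group stands one carbon away from C1.

As drawn, from left to right, this step is a 1,3-dipolar cycloaddition of an azomethine imine to an alkene.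

Two bonds form, C6-C2 and N9-C1. C6-N3 drops to a single bond. C2-C1 drops to a single bond as well. The drawn product, `COC[C@H:1]1[CH2:2][CH2:6][N:3](C)[N:9]1C(=O)OC`, holds a ring of five atoms. Check its connections too: N9 is bonded to C1, N3 and the carbonyl carbon; N3 is bonded to N9, C6 and its methyl group; C6 is joined to C2; and C2 is joined to C1, which keeps the methoxymethyl group. N9 and N3 stay joined, and the drawn product carries neither formal charge. The path followed here runs through the exo transition state.

Distances and energies have to come from the calculation, and their terms need stating. Unless something else is named, an energy here is an electronic energy at B3LYP-D3(BJ)/def2-SVP in the gas phase and a barrier is counted from the complex of the two partners. The bond orders are of Wiberg's kind, in the IAO basis and the charges are IAO charges.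

Take C6 and C2, and N9 and C1: how far apart do they stand, and at what energy? At 26% of the stretch of the path in which the bonds change, the electronic energy at B3LYP-D3(BJ)/def2-SVP in the gas phase is 4.4 kcal/mol above the complex of the two partners, with C6-C2 at 2.47 Å (bond order 0.18), N9-C1 at 2.42 Å (0.15).

Where on this stretch does the transition state lie? 39% of the stretch of the path in which the bonds change lies before the transition state.

How high is it? The calculation finds a barrier of 5.6 kcal/mol at B3LYP-D3(BJ)/def2-SVP in the gas phase, in electronic energy, above the complex of the two partners. Beside it stands a barrier of 9.2 kcal/mol at ωB97M-V/def2-TZVP//B3LYP-D3(BJ)/def2-SVP in the gas phase, in electronic energy, above the complex of the two partners. The path runs in one stage.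

How far have the forming bonds moved, counted as a pair, at that transition state? The two forming bonds have made 29% of their change in bond order at the transition state, on average: by that measure (under 40% early, over 60% late) it is early; where it lies on the way, in per cent of the stretch, is another measure.

Back to C6, C2, N9 and C1: what do the same atoms show further on? At 50% of the stretch of the path in which the bonds change, the electronic energy at B3LYP-D3(BJ)/def2-SVP in the gas phase is 4.3 kcal/mol above the complex of the two partners, with C6-C2 at 2.08 Å (bond order 0.51), N9-C1 at 2.21 Å (0.36).

Finished there? At 50% of that stretch the path is not yet at its end: the energy there lies 46.0 kcal/mol above the minimum at the product end of the path. The calculation assigns the step a -41.7 kcal/mol reaction energy at B3LYP-D3(BJ)/def2-SVP in the gas phase, in electronic energy, between the minima at the two ends of the path.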